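What does a group at the end of a thiol's chain do to the barrier when the sulfur adds to its partner? Start with the reaction as drawn for the cyanomethyl member: `C[C:5](C)=[O+:4][O-:6].N#CCCC[SH:3]>>C[C:5](C)([O:4][OH:6])[S:3]CCCC#N`. Read the labels with me. C5-S3 forms, O6-H3 forms, S3-H3 breaks: the sulfur lands on C5 of the partner `C[C:5](C)=[O+:4][O-:6]`, and H3 passes from S3 to O6. Now the one change. The cyanomethyl member uses `N#CCCC[SH:3]`, the 4-fluorophenyl member uses `Fc1ccc(CC[SH:3])cc1`, and the partner stays the same. Where does the change sit? Count along the chain from S3: two methylene carbons, then the varied group. It stands on no atom that gains or loses a bond, and on no neighbour of one.

Two questions are open for you. Does a group at that distance reach the barrier at all? And what differs between the two members at the transition state?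

Before we answer, fix the ground rules: unless the sentence names something else, read every energy as electronic energy at ωB97M-V/def2-TZVP on geometries from B3LYP-D3(BJ)/def2-SVP in the gas phase and every barrier as measured from the separated molecules. Also, by bond order is meant the Wiberg bond order in the IAO basis, by charge the IAO charge, at B3LYP-D3(BJ)/def2-SVP.

What does the swap do? In the calculation, going from the cyanomethyl member to the 4-fluorophenyl member raises the barrier in electronic energy above the separated molecules at ωB97M-V/def2-TZVP//B3LYP-D3(BJ)/def2-SVP in the gas phase by 1.2 kcal/mol, from -3.9 kcal/mol to -2.7 kcal/mol.

Now open each transition state. The varied group hangs on the chain of S3. The bond to ask about now is C5-S3, the one that S3 makes to the partner. How long is it? C5-S3 at the transition state of the 4-fluorophenyl member, 2.63 Å, is shorter than that bond at the transition state of the cyanomethyl member, 2.67 Å. Then H3, caught between O6 and S3. What about the bond it is making? O6-H3 at the transition state of the 4-fluorophenyl member, 1.57 Å, is longer than that bond at the transition state of the cyanomethyl member, 1.48 Å. And the bond it is leaving? The optimised structures have S3-H3 at 1.48 Å at the transition state of the cyanomethyl member and S3-H3 at 1.45 Å at the transition state of the 4-fluorophenyl member. How do these two bonds to H3 stand against each other inside each member? O6-H3 and S3-H3 are about equally far along at the transition state of the cyanomethyl member, and O6-H3 and S3-H3 are about equally far along at the transition state of the 4-fluorophenyl member. Where on the path do these saddle points sit? The transition state is early in both members.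

The drawn products are `CC(C)(OO)SCCCC#N` and `CC(C)(OO)SCCc1ccc(F)cc1`. Where does each step end? The reaction energy in electronic energy between the separate, relaxed molecules of the two sides at ωB97M-V/def2-TZVP//B3LYP-D3(BJ)/def2-SVP in the gas phase for the 4-fluorophenyl member, -43.2 kcal/mol, is lower than that for the cyanomethyl member, -41.8 kcal/mol.

Back at the transition state, look at the charges. The two members are about the same in the charge on C5 and the charge on H3, all at the transition state. What, then, of S3, the atom on the changed chain? The charge on S3 at the transition state of the cyanomethyl member, -0.13 e, is more negative than that at the transition state of the 4-fluorophenyl member, -0.08 e. Does the barrier go along with the charge on S3?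

In this pair the lower barrier in electronic energy above the separated molecules at ωB97M-V/def2-TZVP//B3LYP-D3(BJ)/def2-SVP in the gas phase goes with the more negative charge on S3 at the transition state.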